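Let us stand at the board and read off what sits on the reacting atoms: `Fc1ccc([N:1]=[N+:5]=[N-:8])cc1.c1cc(C[C:2]#[CH:7])co1>>Fc1ccc(-[n:1]2[n:5][n:8][cH:7][c:2]2Cc2ccoc2)cc1`. In the azide, N1 carries a benzene ring, and that ring has a fluorine at the position opposite N1. N1 is bonded to N5 and N5 to N8, and N8 is the terminal nitrogen, with nothing else on it. As drawn, N5 has a formal positive charge and N8 a formal negative one. In the alkyne, C2 and C7 are joined by the triple bond. C7 is the terminal carbon and carries a hydrogen. C2 carries a methylene group, which links it to a furan ring.

Now we look across to the right-hand side. Two bonds form, N1-C2 and N8-C7. The new bond N1-C2 joins two atoms that each carry a substituent, and the new bond N8-C7 joins the terminal nitrogen to the terminal carbon. Together they close a ring through N1, N5, N8, C7 and C2, and N5-N8 and C2-C7 both lie in that ring. In the drawn product the benzene ring stands on N1, the methylene group stands on C2, and the hydrogen stays on C7. The fluorine and the furan ring come through as drawn on the left.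

As drawn, from left to right, this step is a 1,3-dipolar cycloaddition of an azide to an alkyne.

Before we walk along the path, a word on terms: here the level is B3LYP-D3(BJ)/def2-SVP in the gas phase, energies are told in electronic energy and a barrier is measured from the complex of the two partners, save where something else is named. For the bonds, the charges are IAO charges and the bond orders are of Wiberg's kind, in the IAO basis.

We put our fingers on N1 and C2, and on N8 and C7: 1% of the way along the stretch of the path in which the bonds change, the electronic energy at B3LYP-D3(BJ)/def2-SVP in the gas phase lies 13.3 kcal/mol above the complex of the two partners; N1-C2 measures 2.51 Å (bond order 0.06), N8-C7 measures 2.47 Å (0.07). Along the path the bonds change in one stage.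

Where does the transition state lie? The transition state comes at 30% of the stretch of the path in which the bonds change.

How high is that point? The climb comes out as a barrier of 21.1 kcal/mol in electronic energy above the complex of the two partners at B3LYP-D3(BJ)/def2-SVP in the gas phase. Right beside it stands a barrier of 25.7 kcal/mol in electronic energy above the complex of the two partners at ωB97M-V/def2-TZVP//B3LYP-D3(BJ)/def2-SVP in the gas phase.

How far have the bond changes come there? Judged by how far the bond changes have come at the transition state, 23% on average (under 40% early, over 60% late), the transition state is early; the per cent of the stretch says where it lies on the way, which is another measure.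

Now we look again at N1-C2 and N8-C7: 97% of the way along the stretch of the path in which the bonds change, the electronic energy at B3LYP-D3(BJ)/def2-SVP in the gas phase lies 50.2 kcal/mol below the complex of the two partners; N1-C2 measures 1.48 Å (bond order 1.13), N8-C7 measures 1.40 Å (1.27).

From the point at 97% of that stretch the energy has 11.9 kcal/mol yet to fall to the minimum at the product end of the path. The calculation gives a -62.1 kcal/mol reaction energy in electronic energy between the minima at the two ends of the path at B3LYP-D3(BJ)/def2-SVP in the gas phase.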